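Which bonds change when these two molecules react, and how high is the barrier of the step?

Start with the drawing and the groups around the reacting atoms: `C[C:9](=O)[OH:3].N[C:2](O)=[CH2:6]>>C[C:9](=O)[CH2:6][C:2](N)(O)[OH:3]`.

A class here gathers steps in which the same bonds change; in this step a carbon-carbon bond forms, a carbon-oxygen bond forms, a carbon-oxygen bond breaks and a carbon-carbon double bond becomes a single bond; its fellow members are steps that start from two molecules, from a public data set, recomputed here.

For the class it counts which bonds change and which of them share an atom, nothing else in the molecules; no member has more than 10 non-hydrogen atoms.

The first molecule, `C[C:9](=O)[OH:3]`, is acetic acid. Its carbonyl carbon, C9, bears a methyl group, a doubly bonded oxygen and the hydroxyl oxygen O3, which is the reacting oxygen. The second molecule, `[CH2:6]=[C:2](N)O`, is an alkene with two different ends. One end, C2, bears an amino group and a hydroxyl group. The other end, C6, is a methylene end with two hydrogens.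

Now take the changes one at a time. The carbon-carbon bond C9-C6 forms between the carbonyl carbon of the acid and the methylene end of the alkene. The carbon-oxygen bond C9-O3 breaks, which takes the hydroxyl oxygen off the acid carbon. That same oxygen forms the new bond O3-C2 to the substituted end of the alkene. C2-C6 drops to a single bond. At the saddle point the reacting atoms C9, C6, C2 and O3 form a ring of four atoms.

The product, `C[C:9](=O)[CH2:6][C:2](N)(O)[OH:3]`, is new in two bonds: C9 is now a ketone carbon bonded to C6, and C2 now bears O3 as a second hydroxyl group beside the amino group and the original hydroxyl group.

In this class two molecules meet at the saddle point; its barriers here are measured from the separated molecules, at B3LYP-D3(BJ)/def2-SVP, on that level's own geometries and harmonic frequencies, each gas ideal at 1 atm, 298.15 K. A Gibbs free energy of activation adds to the electronic barrier the changes in zero-point energy, thermal enthalpy and, times minus the temperature, entropy. This step has an electronic barrier of 37.2 kcal/mol; in free energy it stands at 51.4 kcal/mol: a correction of +14.2 kcal/mol. By itself the entropy term is +14.2 kcal/mol: two molecules that moved freely are one unit at the saddle point, and that motion is now vibration. 170 steps of the class are counted: their median correction is +12.6 kcal/mol, and four of five run from +9.8 kcal/mol to +14.2 kcal/mol; this step's correction lies at the upper end of that range. On a further step of the class add 12.6 kcal/mol to the electronic barrier and keep a margin of 2.8 kcal/mol: that held in at least four of five counted steps. Here: 37.2 kcal/mol plus 12.6 kcal/mol makes 49.8 kcal/mol, against 51.4 kcal/mol computed: 1.6 kcal/mol apart, inside the margin.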